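`COC(=O)c1ccc(/[CH:9]=[CH:1]/[CH2:4][B:5](F)F)cc1`

Two bonds to deal with, by label: B5-C9 to make and B5-C4 to break, reading `COC(=O)c1ccc(/[CH:9]=[CH:1]/[CH2:4][B:5](F)F)cc1>>COC(=O)c1ccc([C@@H:9]([CH:1]=[CH2:4])[B:5](F)F)cc1`. As drawn, from left to right, this step is a 1,3-borotropic shift of an allylboron compound.

The left side, `COC(=O)c1ccc(/[CH:9]=[CH:1]/[CH2:4][B:5](F)F)cc1`, is a methyl benzoate with a three-carbon chain on the ring carbon para to the ester group. The chain reads C9, C1, C4, starting at the ring. C9 and C1 are the two alkene carbons, each with one hydrogen, and the double bond is drawn trans, with the ring on C9 and C4 on C1. C4 is a methylene carbon between C1 and boron. B5 is a neutral three-coordinate boron with two fluorines, and C4 is its third partner.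

The right side, `[CH2:4]=[CH:1][C@@H:9]([B:5](F)F)c1ccc(C(=O)OC)cc1`, has the boron at the ring end of the chain. B5-C9 forms and B5-C4 breaks: B5 passes from C4 to C9. C4-C1 rises to a double bond, and C1-C9 drops to a single bond. On this side C4 is the methylene end of a vinyl group, and C1 is its inner carbon, with one hydrogen. C9 bears four different partners: hydrogen, the aromatic ring, C1 and B5. It is a stereocentre, drawn with one defined configuration. On the left the ring is bonded directly to an alkene carbon; on the right C9 stands between the ring and the alkene.

Electronic energies in the gas phase are used throughout; the geometries come from B3LYP-D3(BJ)/def2-SVP and stay the same at both levels; reaction energies are differences between the reactant and the product, each at its lowest located minimum. The reaction energy of this step is 8.4 kcal/mol at B3LYP/def2-SVP, 6.8 kcal/mol at B3LYP-D3(BJ)/def2-SVP; the shift is -1.6 kcal/mol. Among the 211 steps counted for this class, the same change of level shifts the reaction energy by -1.9 kcal/mol in the median, by -2.9 kcal/mol to -0.8 kcal/mol in eight of ten; this step, one of those counted, lies inside that span. For a further step in this class, take 1.9 kcal/mol off its reaction energy at B3LYP/def2-SVP to estimate the one at B3LYP-D3(BJ)/def2-SVP, usually to within 1.1 kcal/mol, as far as that span reaches from the median; that margin is on the change of level alone. This step by the rule: 8.4 kcal/mol less 1.9 kcal/mol comes to 6.5 kcal/mol, where B3LYP-D3(BJ)/def2-SVP gives 6.8 kcal/mol, 0.3 kcal/mol away, inside the margin.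

How often such an estimate holds was counted on some computed cases of the class; for further cases it may hold less often.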